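`C/[N+:1]([CH2-:7])=[CH:2]/C.c1ccc([C:5]#[CH:3])nc1`

What, exactly, is the ring in which the bonds change? It has five atoms: N1, C2, C5, C3 and C7. The reaction as drawn is `C/[N+:1]([CH2-:7])=[CH:2]/C.c1ccc([C:5]#[CH:3])nc1>>C[N:1]1[CH2:7][CH:3]=[C:5](c2ccccn2)[C@H:2]1C`. The step drawn here, read from left to right, is a 1,3-dipolar cycloaddition of an azomethine ylide to an alkyne.

Check the left side atom by atom. In the azomethine ylide, N1 carries a methyl group and the positive formal charge, C7 is a methylene end with the negative formal charge, and C2 is joined to N1 by a double bond and carries a methyl group. In the alkyne, C5 and C3 are joined by a triple bond; C5 bears the pyridine ring at the carbon next to the ring nitrogen, and C3 bears a hydrogen. Now the right side. Two bonds form, C2-C5 and C7-C3, and a ring closes. C2-N1 drops to a single bond. C5-C3 is drawn double there, and C3 still bears its hydrogen.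

The drawing ends there. Energies, the place of the transition state and the sequence of the two new bonds have to come from the calculation. Its terms first: what follows is electronic energy at B3LYP-D3(BJ)/def2-SVP in the gas phase, with each barrier counted from the complex of the two partners, wherever nothing else is named. The charges are IAO charges and the bond orders are of Wiberg's kind, in the IAO basis.

Where do C2 and C5 stand, and C7 and C3, at the near end of the stretch in which the bonds change? At 1% of the stretch of the path in which the bonds change, the electronic energy at B3LYP-D3(BJ)/def2-SVP in the gas phase is 1.3 kcal/mol above the complex of the two partners, with C2-C5 at 2.86 Å (bond order 0.06), C7-C3 at 2.66 Å (0.12).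

Where does the transition state lie? 18% of the stretch of the path in which the bonds change lies before the transition state. How high is it? The calculation finds a barrier of 2.6 kcal/mol at B3LYP-D3(BJ)/def2-SVP in the gas phase, in electronic energy, above the complex of the two partners, and beside it stands a barrier of 4.9 kcal/mol at ωB97M-V/def2-TZVP//B3LYP-D3(BJ)/def2-SVP in the gas phase, in electronic energy, above the complex of the two partners. Is that transition state early or late? At the transition state the two forming bonds stand, on average, at 17% of their change in bond order; under 40% counts as early and over 60% as late, so it is early; the per cent of the stretch measures something else, the place on the way.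

Do C7-C3 and C2-C5 change together, or one after the other? Along the path C7-C3 changes before C2-C5. At which point of the stretch is each of them half changed? C7-C3 is half changed at 34% of the stretch of the path in which the bonds change, and C2-C5 is half changed at 64% of that stretch. The path has a single stage.

Now C2 and C5 again, and C7 and C3: how close have they come at a point further along the stretch? At 74% of the stretch of the path in which the bonds change, the electronic energy at B3LYP-D3(BJ)/def2-SVP in the gas phase is 31.0 kcal/mol below the complex of the two partners, with C2-C5 at 2.03 Å (bond order 0.65), C7-C3 at 1.56 Å (0.95). At 74% of that stretch the path is not yet at its end: the energy there lies 46.8 kcal/mol above the minimum at the product end of the path. The calculation gives a reaction energy of -77.8 kcal/mol at B3LYP-D3(BJ)/def2-SVP in the gas phase, in electronic energy, between the minima at the two ends of the path.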